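The question: for the step `C[CH:8]([O:5]N)[CH2:3][CH3:6]>>C[CH:8]=[CH2:3].N[O:5][CH3:6]`, which bonds change, and what is its barrier? As drawn, `[CH3:6][CH2:3][CH:8](C)[O:5]N` is a hydroxylamine whose oxygen bears a sec-butyl group: O5 carries the amino group on one side and the branching carbon C8 on the other. C8 bears a methyl group and one hydrogen and is bonded to the methylene carbon C3, and C3 is bonded to the terminal methyl carbon C6. In this step, as in every member of its class, a carbon-oxygen bond forms, a carbon-carbon bond breaks, a carbon-oxygen bond breaks and a carbon-carbon single bond becomes a double bond; the members are steps that start from one molecule, all from two public data sets and recomputed here. The class takes in which changing bonds share an atom and leaves out all else in a structure; in size the members go up to 10 non-hydrogen atoms. The reactant is a single open-chain molecule, and the products are two molecules, propene `[CH2:3]=[CH:8]C` and methoxyamine `[CH3:6][O:5]N`. No atom in any of the three structures bears a formal charge. Four atoms react: C8, C3, C6 and O5. C6-O5 forms, joining the methyl carbon to the oxygen. C3-C6 breaks, parting the methyl carbon from the methylene carbon. C8-O5 breaks, parting the oxygen from the branching carbon. C8-C3 rises to a double bond. At the saddle point these four reacting atoms form a ring of four atoms. In the products, C8 now bears its methyl group, one hydrogen and the double bond, C3 bears two hydrogens and the double bond, and O5 bears a methyl group in place of the sec-butyl group. Both barriers count from the minimum at the reactant end of the path, at B3LYP-D3(BJ)/def2-SVP in the gas phase, with geometries and harmonic frequencies of that level; in this class one molecule passes through the saddle point. A barrier with zero-point energy is the electronic barrier plus the change in the energy that vibrations retain at absolute zero. With zero-point energy the barrier of this step reads 91.6 kcal/mol, in electronic energy 96.0 kcal/mol: they differ by the correction, -4.4 kcal/mol. 325 of this class's steps give a median correction of -3.1 kcal/mol; their middle four fifths span -4.3 kcal/mol to -2.0 kcal/mol; the step told here lies under that range. For a further step of the class: its electronic barrier less 3.1 kcal/mol, margin 1.2 kcal/mol: enough in at least four of five counted steps. Checked on this step itself: 92.9 kcal/mol from the rule, 91.6 kcal/mol from the calculation, a distance of 1.3 kcal/mol, outside the margin.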